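The forecaster saw the drawn structures and the list of changing bonds, and it saw no number from the calculation. The step as drawn runs `C[C:1](=[CH2:5])[CH2:8][C:3](C)(C)[CH:4]=O>>C[C:1]([CH3:5])=[CH2:8].C[C:3](C)=[C:4]=O`. In the reactant `[CH2:5]=[C:1](C)[CH2:8][C:3](C)(C)[CH:4]=O`, C3 carries two methyl groups and the aldehyde carbon C4. C3 is also joined through C8 to C1, which carries a methyl group and the methylene end C5. H4, C4, C3, C8, C1 and C5 are the reacting atoms, and at the transition state they form a ring of six atoms. C4-H4 breaks, C5-H4 forms and C3-C8 breaks. C3-C4 rises to a double bond, C1-C8 rises to a double bond, and C1-C5 drops to a single bond. The products are `C=C(C)C` and the ketene `CC(C)=C=O`.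

The forecaster reasoned that this is a closed-shell hydrogen shift coupled to cleavage of a carbon-carbon bond. It thought the methyl groups on C3 and C1 should help, and that the aldehyde hydrogen should cost less to move than an alkyl one. The forecaster argued that the step must still pay for a strong carbon-carbon sigma bond and for a ketene, a high-energy group. It expected a markedly endothermic step, with a barrier below that of an unactivated hydrocarbon retro-ene. Because the step should be endothermic, the transition state should resemble the products and be late. The forecaster pictured C3-C8 as well stretched and C4-H4 as clearly elongated.

Now the calculation. The path runs in one stage. Barriers are counted from the minimum at the reactant end of the path; unless something else is named they are given in electronic energy, in the gas phase, at ωB97M-V/def2-TZVP//B3LYP-D3(BJ)/def2-SVP. For the climb, the calculation arrives at a barrier in electronic energy above the minimum at the reactant end of the path at ωB97M-V/def2-TZVP//B3LYP-D3(BJ)/def2-SVP in the gas phase that comes to 73.1 kcal/mol. The blind forecast of 45.0 kcal/mol for the barrier in electronic energy above the minimum at the reactant end of the path at ωB97M-V/def2-TZVP//B3LYP-D3(BJ)/def2-SVP in the gas phase was 28.1 kcal/mol too low. For the step as a whole, the computed result is a reaction energy in electronic energy between the minima at the two ends of the path at ωB97M-V/def2-TZVP//B3LYP-D3(BJ)/def2-SVP in the gas phase that comes to 17.1 kcal/mol.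

Next come the lengths. On the carbon that gives up its hydrogen, the path opens with C4-H4 measuring 1.12 Å at the reactant end of the path and arrives at C4-H4 measuring 1.55 Å at the transition state. The forecast of 1.38 Å for C4-H4 was 0.17 Å too short. The carbon-carbon bond that is cleaved starts with C3-C8 measuring 1.56 Å at the reactant end of the path and reaches C3-C8 measuring 2.09 Å at the transition state. The forecast of 2.15 Å for C3-C8 was 0.06 Å too long, which counts as a hit. At the receiving carbon, the hydrogen stands with C5-H4 measuring 1.27 Å, set against C5-H4 measuring 1.10 Å at the product end of the path.

The electrons come next. Bond orders are Wiberg bond orders in the IAO basis and charges are IAO charges, at B3LYP-D3(BJ)/def2-SVP. On the quaternary carbon, the path opens with C3 with a charge of 0.01 e at the reactant end of the path and arrives at C3 with a charge of -0.06 e at the transition state. Its neighbour across the cleaved bond goes from C8 with a charge of -0.24 e at the reactant end of the path to C8 with a charge of -0.26 e at the transition state. The optimised saddle point has C5-H4 with a bond order of 0.60, C4-H4 with a bond order of 0.32 and C3-C8 with a bond order of 0.48. The carbon skeleton shows C3-C4 with a bond order of 1.27, C1-C8 with a bond order of 1.43 and C1-C5 with a bond order of 1.27.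

How far has the step come at the saddle point? C5-H4 stands at 63% of its change in bond order, C4-H4 stands at 65% of its change in bond order, and C3-C8 stands at 50% of its change in bond order. On average the three forming and breaking bonds stand at 59% of their change in bond order, with a synchronicity of 0.92 at the transition state. The blind forecast that the transition state would be late does not hold: this is a central transition state.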